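`COC(=O)[C@:7](C)([CH2:1][CH:3]=[CH2:4])[CH:9]=[CH2:2]`

Both reactants are built on one skeleton. C7 is a quaternary carbon that bears a methyl group, an allyl arm attached through C1 and a vinyl group attached through C9. The fourth group on C7 is methoxycarbonyl in `[CH2:4]=[CH:3][CH2:1][C@:7](C)([CH:9]=[CH2:2])C(=O)OC` and hydroxy in `[CH2:4]=[CH:3][CH2:1][C@@:7](C)(O)[CH:9]=[CH2:2]`. The six reacting atoms are C1, C3, C4, C2, C9 and C7. C4-C2 forms between the two alkene ends and C1-C7 breaks. C3-C1 and C7-C9 rise to double bonds, while C4-C3 and C9-C2 drop to single bonds. The varied group therefore sits directly on a reacting atom, one that loses a bond in the step.

The forecaster pictured C7 with partial radical character at the transition state. A hydroxy group should help by donating a lone pair into the half-occupied orbital on C7. The forecaster expected the ester group to help differently, through conjugation with the double bond forming between C7 and C9. Part of the stabilisation of the conjugated product should then be felt at the transition state. The forecaster reasoned that the enol product of the hydroxy member would offer weaker conjugation and that less of its stabilisation would be felt along the path. The forecaster concluded that the methoxycarbonyl member would have the lower barrier and guessed the size of the gap as well.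

The level is ωB97M-V/def2-TZVP//B3LYP-D3(BJ)/def2-SVP in the gas phase and the energies are given in electronic energy, unless something else is named; a barrier is counted from the reactant at its lowest located minimum. On the order of the two barriers, the blind forecast that the methoxycarbonyl member would have the lower barrier holds: the barrier in electronic energy above the reactant at its lowest located minimum at ωB97M-V/def2-TZVP//B3LYP-D3(BJ)/def2-SVP in the gas phase for the hydroxy member, 47.1 kcal/mol, is higher than that for the methoxycarbonyl member, 44.9 kcal/mol. The blind forecast of 2.0 kcal/mol for the gap by which the methoxycarbonyl member would lie below the other, both barriers taken in electronic energy above the reactant at its lowest located minimum at ωB97M-V/def2-TZVP//B3LYP-D3(BJ)/def2-SVP in the gas phase, came out 0.2 kcal/mol too small, which counts as a hit. In the calculation, the barrier in electronic energy above the reactant at its lowest located minimum at ωB97M-V/def2-TZVP//B3LYP-D3(BJ)/def2-SVP in the gas phase of the hydroxy member lies 2.2 kcal/mol above that of the methoxycarbonyl member.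

At the transition state of each member the reacting atoms form a ring of six atoms in a boat. By bond order is meant the Wiberg bond order in the IAO basis, at B3LYP-D3(BJ)/def2-SVP. The varied group stands on C7. The next bond to ask about is C1-C7. The optimised structures show lengths of 2.34 Å for C4-C2 and 2.31 Å for C1-C7 at the transition state of the methoxycarbonyl member, beside lengths of 2.40 Å for C4-C2 and 2.29 Å for C1-C7 at the transition state of the hydroxy member. The two members are about the same in the C1-C7 distance, the mean share of their change in bond order that the two forming and breaking bonds have made and the synchronicity, all at the transition state. Taking each member's two bonds in turn, at the transition state of the methoxycarbonyl member, C4-C2 is less advanced than C1-C7, and C1-C7 is further along than C4-C2 at the transition state of the hydroxy member. Along the path, the transition state is central in both members. At the product end of the step, the reaction energy in electronic energy between the separate, relaxed molecules of the two sides at ωB97M-V/def2-TZVP//B3LYP-D3(BJ)/def2-SVP in the gas phase for the methoxycarbonyl member, -2.5 kcal/mol, and that for the hydroxy member, -2.6 kcal/mol, are about the same. For comparison, the barrier in electronic energy above the reactant at its lowest located minimum at B3LYP-D3(BJ)/def2-SVP in the gas phase for the methoxycarbonyl member, 35.0 kcal/mol, is lower than that for the hydroxy member, 37.8 kcal/mol.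

That leaves the new bond: C4-C2 at the transition state of the hydroxy member, 2.40 Å, is longer than that bond at the transition state of the methoxycarbonyl member, 2.34 Å. Does the C4-C2 distance go along with the barrier here? In this pair the lower barrier in electronic energy above the reactant at its lowest located minimum at ωB97M-V/def2-TZVP//B3LYP-D3(BJ)/def2-SVP in the gas phase goes with the shorter C4-C2 distance at the transition state.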